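Which bonds change in the reaction `N#CC[N:5]=[N+:7]=[N-:8].CNC(=O)[CH:6]=[CH2:9]>>CNC(=O)[C@@H:6]1[N:8]=[N:7][N:5](CC#N)[CH2:9]1`, how high is its barrier, and where does that barrier stand among the steps of its class?

The azide `N#CC[N:5]=[N+:7]=[N-:8]` has a methylene group on N5, and that methylene carries a cyano group; the alkene `CNC(=O)[CH:6]=[CH2:9]` has an amide on C6, joined through its carbonyl carbon, with a methyl group on the amide nitrogen. As drawn, from left to right, this step is a 1,3-dipolar cycloaddition of an azide to an alkene.

The azide supplies a chain of three nitrogens, N5, N7 and N8, drawn with two double bonds, a formal positive charge on the central N7 and a formal negative charge on the outer N8. N5 is the one nitrogen of the chain with a carbon substituent. The alkene supplies two carbons joined by a double bond: C6 bears the amide and one hydrogen, and C9 is a methylene end with two hydrogens. The cyano group and the amide lie outside the set of reacting atoms.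

Two bonds form: N5-C9 joins the substituted end of the azide to the methylene end of the alkene, and N8-C6 joins the outer nitrogen to the amide-bearing carbon. N5-N7 drops to a single bond, and C9-C6 drops to a single bond. N7-N8 is drawn as a double bond on both sides of the arrow. At the saddle point N5, N7, N8, C6 and C9 form a ring of five atoms.

The product holds a new five-membered ring of three nitrogens and two carbons, with both formal charges gone. N5 now bears the cyanomethyl group, N7 and C9; C6 bears the amide, one hydrogen, N8 and C9, and it is the one stereocentre as drawn.

The geometries come from B3LYP-D3(BJ)/def2-SVP; the barriers, electronic energies in the gas phase, count from the separated molecules. This step's barrier reads 8.8 kcal/mol at B3LYP-D3(BJ)/def2-SVP and 13.0 kcal/mol at B3LYP-D3(BJ)/def2-TZVP, a move by +4.2 kcal/mol. The class's own record, 443 steps computed alike: a median move of +4.2 kcal/mol, eight of ten from +3.4 kcal/mol to +5.3 kcal/mol: this step lies inside that span. In eight of ten or more of these steps the class's median, added to the barrier at B3LYP-D3(BJ)/def2-SVP, gave the barrier at B3LYP-D3(BJ)/def2-TZVP to within 1.1 kcal/mol: on a next step of the class computed alike allow for that much. Held against this step: the sum, 13.0 kcal/mol, lies 0.0 kcal/mol from the barrier at B3LYP-D3(BJ)/def2-TZVP, 13.0 kcal/mol: inside the allowance.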